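On first sight of the structures, the forecaster reasoned that the two ends of the linear carbon-nitrogen-sulfur unit differ greatly in electronegativity and size, but it was mistaken about electronegativity, which is nearly the same for carbon and sulfur. The reaction in question is `c1ccc([C:5]#[N+:6][S-:1])cc1.c1cc([CH:3]=[CH2:4])cs1>>c1ccc([C:5]2=[N:6][S:1][C@H:3](c3ccsc3)[CH2:4]2)cc1`. As drawn, from left to right, this step is a 1,3-dipolar cycloaddition of a nitrile sulfide to an alkene. Partner A is `[S-:1][N+:6]#[C:5]c1ccccc1`, which bears S1, C5 and N6, and partner B is `[CH2:4]=[CH:3]c1ccsc1`, which bears C3 and C4. Partner A bears a phenyl group on C5, and C5 is joined through N6 to the terminal S1. Partner B bears a thiophene ring on C3, and C4 is the terminal methylene end of the alkene. The drawing fixes the connections: S1 and C5 are the ends of partner A that bond, and C3 and C4 are the alkene carbons of partner B that take them up. Two bonds form, C5-C4 and S1-C3, while C4-C3 drops to a single bond and C5-N6 drops to a double bond. The product is a five-membered ring bearing a phenyl group and a thiophene ring.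

The forecaster expected a clearly asynchronous transition state, with the carbon-carbon bond considerably more advanced than the sulfur-carbon bond. The forecaster reasoned that sulfur has the larger covalent radius, so the sulfur-carbon distance should stay the longer of the two even at equal degrees of formation. The forecaster judged the nitrile sulfide a reactive partner with a small energy gap to the alkene. It reasoned that the conjugating thienyl group lowers the alkene frontier orbitals further, so the barrier should be held down, though that premise is partly mistaken: such a group lowers the LUMO but raises the HOMO. The forecaster reasoned that turning two pi bonds into two single bonds is strongly exothermic, so the transition state should lie early. It pictured a saddle point with both forming bonds still long.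

The calculation locates a saddle point with a single imaginary frequency of 325i cm-1, and the path runs in one stage. How high is the climb to it? All energies from here on start from one convention: the setting, unless another is named: electronic energy, ωB97M-V/def2-TZVP//B3LYP-D3(BJ)/def2-SVP, the gas phase, with a barrier measured from the separated molecules. The whole step comes to a -50.4 kcal/mol reaction energy at ωB97M-V/def2-TZVP//B3LYP-D3(BJ)/def2-SVP in the gas phase, in electronic energy, between the separate, relaxed molecules of the two sides. On the geometries optimised at B3LYP-D3(BJ)/def2-SVP, the saddle point's and those of the minima on both sides, the barrier in electronic energy above the separated molecules in the gas phase comes to 3.7 kcal/mol at B3LYP-D3(BJ)/def2-SVP, 12.8 kcal/mol at B3LYP/6-31G(d), 3.3 kcal/mol at PBE0-D3(BJ)/def2-SVP, 5.1 kcal/mol at PBE0-D3(BJ)/def2-TZVP and 8.9 kcal/mol at ωB97M-V/def2-TZVP. The blind forecast of 11.0 kcal/mol for the barrier in electronic energy above the separated molecules at ωB97M-V/def2-TZVP//B3LYP-D3(BJ)/def2-SVP in the gas phase came out 2.1 kcal/mol too high.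

How long are the forming bonds at the saddle point? The optimised structure has C5-C4 measuring 2.23 Å at the transition state. The forecast of 2.25 Å for C5-C4 came out 0.02 Å too long, which counts as a hit. At the sulfur end of the new ring, the same structure has S1-C3 measuring 2.89 Å. The forecast of 2.70 Å for S1-C3 came out 0.19 Å too short. The path ends with C5-C4 measuring 1.52 Å at the product end of the path and S1-C3 measuring 1.88 Å.

What does reaching this geometry cost each partner? The electronic distortion energy of partner B at B3LYP-D3(BJ)/def2-SVP in the gas phase, 3.9 kcal/mol, is smaller than that of partner A, 13.3 kcal/mol. The contact between the two deformed partners comes to an electronic interaction energy of -13.6 kcal/mol between the two distorted partners at the transition state at B3LYP-D3(BJ)/def2-SVP in the gas phase.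

Now the electrons at the saddle point: charges are IAO charges and bond orders are Wiberg bond orders in the IAO basis, at B3LYP-D3(BJ)/def2-SVP. The path takes the terminal sulfur from a charge of -0.12 e on S1 at the reactant end of the path to a charge of 0.02 e on S1 at the transition state. At the phenyl-bearing end of partner A it runs from a charge of 0.13 e on C5 at the reactant end of the path to a charge of 0.10 e on C5 at the transition state. Of the bonds being made, the saddle point has C5-C4 with a bond order of 0.29 and S1-C3 with a bond order of 0.19. The two bonds already present in the reactants stand at C5-N6 with a bond order of 2.11 and C4-C3 with a bond order of 1.61.

How far along the path does the saddle point lie? C5-C4 stands at 29% of its change in bond order, and S1-C3 stands at 21% of its change in bond order. The two forming bonds have made 25% of their change in bond order on average, with a synchronicity of 0.83 at the transition state. The blind forecast that the transition state would be early holds: this is an early transition state.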